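Can you walk me through this step, `COC(OC)[C:9](/[CH:1]=[N:8]/C)=[C:3](\C)[CH3:2]>>COC(OC)/[C:9](=[CH:1]/[NH:8]C)[C:3](C)=[CH2:2]`, from the structures to the top of the climb and on to the far side?

Gladly, and we start with what the drawing itself tells us, atom by atom. On the left, C9 is the centre of the molecule. It carries a carbon bearing two methoxy groups, and that group looks the same on both sides of the arrow. C9 is double-bonded to C3 and single-bonded to C1. C3 holds two methyl groups, and the labelled one, C2, is the one that carries H2. C1 is the imine carbon, with one hydrogen of its own and a double bond to N8, and N8 bears a methyl group.

Now look at the right-hand side. The former H2 is bonded to N8, so H2-N8 forms and H2-C2 breaks. The rest of the chain is redrawn as well: C2-C3 rises to a double bond, C3-C9 drops to a single bond, C9-C1 rises to a double bond, and C1-N8 drops to a single bond. On the right, C2 is a methylene end on C3, which keeps its other methyl group. Read along the labels, the chain runs C2, C3, C9, C1, N8, and H2 travels from one end of it to the other.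

The step drawn here, read from left to right, is a [1,5] sigmatropic shift of hydrogen from a methyl group, cis to the imine carbon and facing the lone pair of nitrogen, to the nitrogen of a 1-azadiene, giving a dienamine.

Two conventions come in here, and you will want them for every figure that comes. What follows is electronic energy at B3LYP-D3(BJ)/def2-SVP in the gas phase wherever nothing else is named, with each barrier counted from the minimum at the reactant end of the path. Also, by bond order is meant the Wiberg bond order in the IAO basis.

Now let us follow the path. Watch H2 and its two partners, C2 and N8: 26% of the way along the stretch of the path in which the bonds change the electronic energy at B3LYP-D3(BJ)/def2-SVP in the gas phase lies 13.7 kcal/mol above the minimum at the reactant end of the path; H2-N8 measures 1.68 Å (bond order 0.12), H2-C2 measures 1.12 Å (0.80).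

Where does the transition state lie? The transition state is reached at 48% of the stretch of the path in which the bonds change.

What do H2-N8 and H2-C2 look like at that spot? 48% of the way along the stretch of the path in which the bonds change the electronic energy at B3LYP-D3(BJ)/def2-SVP in the gas phase lies 22.8 kcal/mol above the minimum at the reactant end of the path; H2-N8 measures 1.33 Å (bond order 0.44), H2-C2 measures 1.39 Å (0.45).

How high is the climb? The calculation puts it at a barrier of 22.8 kcal/mol at B3LYP-D3(BJ)/def2-SVP in the gas phase, in electronic energy, above the minimum at the reactant end of the path. Next to it stands a barrier of 27.3 kcal/mol at ωB97M-V/def2-TZVP//B3LYP-D3(BJ)/def2-SVP in the gas phase, in electronic energy, above the minimum at the reactant end of the path.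

Is this transition state early, central or late? Early or late is judged here by the bond orders: on average the two forming and breaking bonds have come 51% of their way at the transition state (early under 40%, late over 60%), which makes it central; the place on the way, in per cent of the stretch, is a second measure. The path runs in one stage.

Go on along the path and keep your eye on H2-N8 and H2-C2: 94% of the way along the stretch of the path in which the bonds change the electronic energy at B3LYP-D3(BJ)/def2-SVP in the gas phase lies 6.8 kcal/mol above the minimum at the reactant end of the path; H2-N8 measures 1.02 Å (bond order 0.82), H2-C2 measures 1.89 Å (0.06).

The point at 94% of that stretch is not the path's end: its energy stands 7.5 kcal/mol above the minimum at the product end of the path. This step comes out with a reaction energy of -0.7 kcal/mol at B3LYP-D3(BJ)/def2-SVP in the gas phase, in electronic energy, between the minima at the two ends of the path.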